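`C/[N+:1]([CH2-:2])=[CH:3]/C#N.N#C[C:6]#[CH:4]`

The one position that varies is the carbon labelled C6 of a terminal alkyne, and seven groups are tried there: cyano, bromo, tert-butyl, trimethylsilyl, methyl, trifluoromethyl and chloro. The other partner stays as it is throughout, `C/[N+:1]([CH2-:2])=[CH:3]/C#N`, with a formally negative methylene carbon C2, a positive nitrogen N1 and a carbon C3 that bears a cyano group.

What all seven share can be read off the cyano case, `C/[N+:1]([CH2-:2])=[CH:3]/C#N.N#C[C:6]#[CH:4]>>C[N:1]1[CH2:2][CH:4]=[C:6](C#N)[C@H:3]1C#N`. C3-C6 forms and C2-C4 forms. The product is a five-membered ring holding one nitrogen and one double bond. The triple bond C6-C4 drops to a double bond, and the double bond N1-C3 drops to a single bond.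

The varied group sits directly on C6, the alkyne carbon that bonds to C3. C4 carries only a hydrogen in every member. As drawn, the members fall into groups by the atom attached to C6: carbon in `C#CC#N`, `C#CC(C)(C)C`, `C#CC` and `C#CC(F)(F)F`, a halogen in `C#CBr` and `C#CCl`, silicon in `C#C[Si](C)(C)C`.

How high is the climb for each? A word on conventions: unless something else is named, an energy here is an electronic energy at ωB97M-V/def2-TZVP on geometries from B3LYP-D3(BJ)/def2-SVP in the gas phase, and a barrier is counted from the separated molecules. Walking through neighbours, the barrier in electronic energy above the separated molecules at ωB97M-V/def2-TZVP//B3LYP-D3(BJ)/def2-SVP in the gas phase for the bromo member, 3.1 kcal/mol, is higher than that for the cyano member, 0.2 kcal/mol. Next in line, the barrier in electronic energy above the separated molecules at ωB97M-V/def2-TZVP//B3LYP-D3(BJ)/def2-SVP in the gas phase for the bromo member, 3.1 kcal/mol, is lower than that for the tert-butyl member, 4.3 kcal/mol. Changing the central carbon of that group for silicon, the barrier in electronic energy above the separated molecules at ωB97M-V/def2-TZVP//B3LYP-D3(BJ)/def2-SVP in the gas phase for the tert-butyl member, 4.3 kcal/mol, is higher than that for the trimethylsilyl member, 1.3 kcal/mol. Against the plain alkyl case, the barrier in electronic energy above the separated molecules at ωB97M-V/def2-TZVP//B3LYP-D3(BJ)/def2-SVP in the gas phase for the methyl member, 4.6 kcal/mol, is higher than that for the trimethylsilyl member, 1.3 kcal/mol. With fluorine in place of the three hydrogens, the barrier in electronic energy above the separated molecules at ωB97M-V/def2-TZVP//B3LYP-D3(BJ)/def2-SVP in the gas phase for the methyl member, 4.6 kcal/mol, is higher than that for the trifluoromethyl member, -1.2 kcal/mol. For the second halogen, the barrier in electronic energy above the separated molecules at ωB97M-V/def2-TZVP//B3LYP-D3(BJ)/def2-SVP in the gas phase for the chloro member, 3.7 kcal/mol, is higher than that for the trifluoromethyl member, -1.2 kcal/mol. Over all seven the calculation gives a range of 5.8 kcal/mol between the lowest and the highest value of the barrier in electronic energy above the separated molecules at ωB97M-V/def2-TZVP//B3LYP-D3(BJ)/def2-SVP in the gas phase in the series.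

Which other quantity changes from member to member? Take the reaction energy to begin with. Computed for all members, in rising order of the reaction energy in electronic energy between the separate, relaxed molecules of the two sides at ωB97M-V/def2-TZVP//B3LYP-D3(BJ)/def2-SVP in the gas phase: the chloro member, -82.6 kcal/mol, and the trifluoromethyl member, -82.4 kcal/mol, and the bromo member, -82.0 kcal/mol, about the same; the cyano member, -78.1 kcal/mol; the tert-butyl member, -76.2 kcal/mol, and the methyl member, -76.0 kcal/mol, about the same; the trimethylsilyl member, -70.3 kcal/mol. Does the reaction energy go along with the barrier here?

Among the seven members, in nine of the fifteen pairs that differ in both, the lower barrier in electronic energy above the separated molecules at ωB97M-V/def2-TZVP//B3LYP-D3(BJ)/def2-SVP in the gas phase goes with the lower reaction energy between the separate, relaxed molecules of the two sides, in the other six with the higher: the two do not go one way together; in two further pairs the barrier differs though the reaction energy does not.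

Now the geometry at the saddle point, starting with the new bond at the substituted carbon. In the optimised structures, in rising order of the length of C3-C6 at the transition state: the trifluoromethyl member, 2.51 Å, and the chloro member, 2.52 Å, and the bromo member, 2.53 Å, about the same; the methyl member, 2.59 Å; the tert-butyl member, 2.64 Å, and the trimethylsilyl member, 2.66 Å, about the same; the cyano member, 2.70 Å. Does this distance go along with the barrier?

Among the seven members, in eight of the fourteen pairs that differ in both, the lower barrier in electronic energy above the separated molecules at ωB97M-V/def2-TZVP//B3LYP-D3(BJ)/def2-SVP in the gas phase goes with the longer C3-C6 distance at the transition state, in the other six with the shorter: the two do not go one way together; in three further pairs the barrier differs though that distance does not.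

How do the two new bonds compare within one member? For what comes next, by bond order is meant the Wiberg bond order in the IAO basis, by charge the IAO charge, at B3LYP-D3(BJ)/def2-SVP. In the bromo case C2-C4 at the transition state of the bromo member, 2.45 Å, is shorter than C3-C6, 2.53 Å, and C2-C4 and C3-C6 are about equally far along at the transition state of the bromo member. In the chloro case C2-C4 and C3-C6 are about equally far along at the transition state of the chloro member. In the trifluoromethyl case C2-C4 and C3-C6 are about equally far along at the transition state of the trifluoromethyl member. For the cyano case, C3-C6 at the transition state of the cyano member, 2.70 Å, is longer than C2-C4, 2.33 Å. As for the position of the saddle point along the path, the transition state is early in all seven members.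

The varied group is attached to C6. What charge does that carbon carry in each member? By the computed charges, in rising order of the charge on C6 at the transition state: the trimethylsilyl member, -0.34 e; the bromo member, -0.19 e; the chloro member, -0.12 e, and the trifluoromethyl member, -0.12 e, about the same; the cyano member, -0.09 e; the tert-butyl member, -0.05 e; the methyl member, -0.02 e. Does the charge on C6 go along with the barrier?

Among the seven members, in eleven of the sixteen pairs that differ in both, the lower barrier in electronic energy above the separated molecules at ωB97M-V/def2-TZVP//B3LYP-D3(BJ)/def2-SVP in the gas phase goes with the more negative charge on C6 at the transition state, in the other five with the less negative: the two do not go one way together; in one further pair the barrier differs though that charge does not.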